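Two bonds have to change in `CCc1ccc[c:7]([O:9]/[C:6](C)=[N:2]/C)c1>>CCc1ccc[c:7]([N:2](C)[C:6](C)=[O:9])c1`: C7-N2 has to be made and C7-O9 has to be broken. As drawn, from left to right, this step is a Chapman rearrangement.

Each side is a single neutral molecule, and the two are isomers, with no atom gained or lost. On the left stands an aryl imidate. Its benzene ring carries an ethyl group, and meta to that group lies ring carbon C7, which bears the oxygen O9. O9 bridges C7 and C6. C6 carries a methyl group and is double-bonded to N2, and N2 carries a methyl group of its own. Nitrogen has two neighbours here and no bond to the ring.

On the right stands an amide built on the same aryl group. N2 has three neighbours on this side: ring carbon C7, its methyl carbon and C6. O9 has one neighbour, C6, and no bond to the ring. O9-C6 rises to a double bond, and C6-N2 drops to a single bond. The reacting ring carbon C7 bears nitrogen in place of oxygen, and C6 is now a carbonyl carbon with a methyl group on it.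

Each reaction energy is taken between the reactant and the product, each at its lowest located minimum; the geometries come from B3LYP-D3(BJ)/def2-SVP and stay the same at both levels; the energies are electronic, in the gas phase. From B3LYP-D3(BJ)/def2-SVP to ωB97M-V/def2-TZVP this step's reaction energy goes from -21.4 kcal/mol to -20.2 kcal/mol, a shift of +1.2 kcal/mol. Over 151 counted steps of this class, the same change of level shifts the reaction energy by +1.2 kcal/mol in the median, by 0.0 kcal/mol to +2.1 kcal/mol in eight of ten; this step is among those counted and lies inside that span. Given a further step of the class, its reaction energy at B3LYP-D3(BJ)/def2-SVP plus 1.2 kcal/mol stands for the one at ωB97M-V/def2-TZVP, usually to within 1.2 kcal/mol (how far the span above reaches from its median); it is the shift's spread that the margin measures: how near either level comes to the true value is another matter. On this step -21.4 kcal/mol plus 1.2 kcal/mol gives -20.2 kcal/mol, which is the value computed at ωB97M-V/def2-TZVP to the tenth.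

How often such an estimate holds was counted on some computed cases of the class; for further cases it may hold less often.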